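Take the step as you see it drawn, `COc1co[c:6]([N:8]=[N+:2]=[N-:5])[n:3]1>>COc1co[c:6]2[n:8][n:2][n:5][n:3]12`, and read off what sits at its reacting atoms. As drawn, from left to right, this step is an azide-tetrazole ring closure. What do you find on the left? The reactant, `COc1co[c:6]([N:8]=[N+:2]=[N-:5])[n:3]1`, holds a five-membered ring made of three carbons, one oxygen and one nitrogen. Where is the azide group? It stands on C6, the ring carbon between the ring oxygen and N3. You can name its atoms in a row: N8 is bonded to C6, N2 is the central nitrogen with the formal plus charge, and N5 is the end nitrogen with the formal minus charge. What lies next to N3? The ring carbon on its other side bears a methoxy group, and the ring's one hydrogen stands on the carbon beside the ring oxygen. And on the right? The product, `COc1co[c:6]2[n:8][n:2][n:5][n:3]12`, carries no formal charges and has two five-membered rings that share one bond. That shared bond is C6-N3. Which bond is new? N3-N5 forms, joining the end of the azide group to the ring nitrogen. Which bond is gone? No bond breaks. In the drawing, C6-N8 rises to a double bond, and C6-N3 and N2-N8 each drop to a single bond. The geometries come from B3LYP-D3(BJ)/def2-SVP and stay the same at both levels; all energies are electronic energies in the gas phase; reaction energies are differences between the reactant and the product, each at its lowest located minimum. This step's reaction energy is 15.5 kcal/mol at M06-2X/def2-TZVP and 12.6 kcal/mol at ωB97M-V/def2-TZVP: the reaction energy shifts by -2.9 kcal/mol. Over 401 counted steps of this class, the shift has a median of -2.4 kcal/mol, eight of ten from -2.9 kcal/mol to -2.2 kcal/mol; this step, one of those counted, lies at the lower end of that span. For a further step of this class, the estimate of the reaction energy at ωB97M-V/def2-TZVP is the value at M06-2X/def2-TZVP less 2.4 kcal/mol, with a margin of 0.5 kcal/mol (how far the span above reaches from its median); the margin is on the shift between the two levels alone, not on how accurate either level is. Worked on this step, 15.5 kcal/mol less 2.4 kcal/mol makes 13.1 kcal/mol; at ωB97M-V/def2-TZVP the calculation gives 12.6 kcal/mol, 0.5 kcal/mol away, inside the margin.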